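`O=c1o[cH:6][cH:7][cH:9][cH:2]1.Cc1ccc([CH:3]=[CH2:5])cc1>>Cc1ccc([C@H:3]2[C@@H:2]3C(=O)O[C@@H:6]([CH:7]=[CH:9]3)[CH2:5]2)cc1`

`O=c1o[cH:6][cH:7][cH:9][cH:2]1.CS[CH:3]=[CH2:5]>>CS[C@H:3]1[C@@H:2]2C(=O)O[C@@H:6]([CH:7]=[CH:9]2)[CH2:5]1`

As drawn, from left to right, either reaction is a Diels-Alder reaction of a 2-pyrone with an alkene.

One change separates the two structures: the group on C3 is a 4-methylphenyl ring in the 4-methylphenyl member, attached through a ring carbon, and a methylthio group in the methylthio member, attached through sulfur. Everything else in the drawings is the same. The pyrone is a six-membered ring of five carbons and one oxygen, with a carbonyl carbon beside the ring oxygen. Walking round from that oxygen gives C6, C7, C9, C2, then the carbonyl carbon again. Each partner is a terminal alkene: C5 is the methylene end, double-bonded to C3, which carries the group.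

Bonds, the same for both members: C2-C3 forms and C6-C5 forms, tying the two ends of the pyrone's diene unit to the two alkene carbons. No bond breaks as drawn. C3-C5 drops to a single bond, C2-C9 and C7-C6 each drop to a single bond, and C9-C7 rises to a double bond.

Position of the change: the group sits directly on a reacting atom, C3, which is bonded to C2 in the product.

Each product is a bridged bicyclic lactone with C2 and C6 as bridgeheads. Three two-atom bridges link them: the alkene bridge C9-C7, the saturated bridge C3-C5 carrying the group, and the lactone bridge of carbonyl carbon and ring oxygen.

Every barrier below is an electronic energy in the gas phase; the energies at both levels rest on the geometries optimised at B3LYP-D3(BJ)/def2-SVP; either member's barrier starts from the separated molecules; gaps of 1.0 kcal/mol or less are left uncalled.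

The 4-methylphenyl member comes to a barrier of 24.3 kcal/mol at B3LYP/def2-SVP, the methylthio member to one of 22.6 kcal/mol: the methylthio member has the lower one, by 1.7 kcal/mol.

The 4-methylphenyl member's barrier stands at 13.3 kcal/mol and the methylthio member's at 12.8 kcal/mol at B3LYP-D3(BJ)/def2-SVP: 0.5 kcal/mol apart, and so too close to call.

The barriers move by -11.0 kcal/mol for the 4-methylphenyl member and by -9.8 kcal/mol for the methylthio member between B3LYP/def2-SVP and B3LYP-D3(BJ)/def2-SVP; taken as the methylthio member's barrier less the 4-methylphenyl member's, the gap is -1.7 kcal/mol at B3LYP/def2-SVP and -0.5 kcal/mol at B3LYP-D3(BJ)/def2-SVP, a move of 1.2 kcal/mol.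

Taking the counted pairs of the class together, 178 pairs of 125 reactions, 11.0 kcal/mol is the median size of a barrier's move and 0.8 kcal/mol that of a gap's; eight of ten gaps move by 1.4 kcal/mol or less; of the 122 pairs whose gap is called at B3LYP/def2-SVP, the order is kept at B3LYP-D3(BJ)/def2-SVP by 107, turned round by 1 and too close to call for 14; this pair is among those counted.

Where a further pair of the class comes in, what the gap is at B3LYP/def2-SVP serves as the estimate at B3LYP-D3(BJ)/def2-SVP, and 1.4 kcal/mol is what eight of ten keep within; a single barrier is another matter: its median move, 11.0 kcal/mol, is at least twice the gap's, 0.8 kcal/mol; these numbers leave aside how near either level comes to the truth.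

Worked on this pair: a move of 1.2 kcal/mol, within the 1.4 kcal/mol that eight of ten keep; the methylthio member has the lower barrier at B3LYP/def2-SVP; at B3LYP-D3(BJ)/def2-SVP the two are too close to call.

How often such an estimate holds was counted on some computed cases of the class; for further cases it may hold less often.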